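On seeing `Fc1cc(F)cc(-c2cccc[n:5]2)c1.[CH2:9]1[O:6][O:2]1>>Fc1cc(F)cc(-c2cccc[n+:5]2[O-:6])c1.[CH2:9]=[O:2]`, the forecaster thought that one oxygen would pass from the small ring to the pyridine nitrogen. The step drawn here, read from left to right, is an oxidation of a pyridine at nitrogen to its N-oxide by a dioxirane. Partner A is `Fc1cc(F)cc(-c2cccc[n:5]2)c1`, which bears N5, and partner B is `[CH2:9]1[O:6][O:2]1`, which bears O2, O6 and C9.

Partner A consists of two six-membered rings joined by a single bond, a pyridine ring and a benzene ring with two fluorine atoms. The link sits on the carbon next to N5. Partner B is a three-membered ring of one carbon and two oxygen atoms. Which bonds must change? N5-O6 forms, while O6-O2 breaks and O6-C9 breaks, and O2-C9 rises to a double bond. In the drawn product N5 carries a formal positive charge and O6 a formal negative one, and O2 and C9 leave as `C=O`.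

How high should the barrier be? The forecaster reasoned that the nitrogen lone pair would attack O6 as the weak O6-O2 bond cleaved. It thought the two fluorines would pull electron density from their ring. It reasoned that this ring would leave N5 less rich in electrons than the nitrogen of unsubstituted pyridine. The forecaster expected the ring beside N5 to add a penalty to the approach of partner B. It expected partner B to react readily for want of alkyl groups on C9. The forecaster judged that these effects would settle on a single figure above the complex of the partners.

What should the transition state look like? The forecaster reasoned that O6-O2 would have to stretch from its normal length. It pictured N5-O6 still beyond its final single-bond length. It concluded that bond making and bond breaking would be roughly balanced. That balance should place the transition state in the central region.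

How high does the path climb? Unless the sentence names something else, read every energy as electronic energy at ωB97M-V/def2-TZVP on geometries from B3LYP-D3(BJ)/def2-SVP in the gas phase and every barrier as measured from the complex of the two partners. The step as a whole comes with a reaction energy of -25.3 kcal/mol between the minima at the two ends of the path, in electronic energy at ωB97M-V/def2-TZVP//B3LYP-D3(BJ)/def2-SVP in the gas phase. What does reaching the transition state cost each partner? The electronic distortion energy of partner B at B3LYP-D3(BJ)/def2-SVP in the gas phase, 35.2 kcal/mol, is larger than that of partner A, 2.8 kcal/mol. Against those costs stands an electronic interaction energy of -27.3 kcal/mol between the two distorted partners at the transition state at B3LYP-D3(BJ)/def2-SVP in the gas phase. The 2.8 kcal/mol of electronic energy to distort partner A, the 35.2 kcal/mol of electronic energy to distort partner B and the electronic interaction energy of -27.3 kcal/mol between them add up to the barrier of 10.7 kcal/mol in electronic energy above the separated molecules at B3LYP-D3(BJ)/def2-SVP in the gas phase. The calculation arrives at a barrier that comes to 26.5 kcal/mol above the complex of the two partners, in electronic energy at ωB97M-V/def2-TZVP//B3LYP-D3(BJ)/def2-SVP in the gas phase. The blind forecast of 14.0 kcal/mol for the barrier in electronic energy above the complex of the two partners at ωB97M-V/def2-TZVP//B3LYP-D3(BJ)/def2-SVP in the gas phase lies 12.5 kcal/mol under the calculated value.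

Where do the atoms stand at the transition state? That structure carries a single imaginary frequency of 486i cm-1. The new bond comes next: the optimised structures have N5-O6 measuring 1.27 Å at the product end of the path and N5-O6 measuring 1.76 Å at the transition state. The forecast of 1.95 Å for N5-O6 is 0.19 Å longer than the calculated value. Across the ring, the oxygen pair has O6-O2 measuring 1.50 Å at the reactant end of the path and O6-O2 measuring 1.97 Å at the transition state. The forecast of 1.85 Å for O6-O2 is 0.12 Å shorter than the calculated value and counts as a hit. The bond from O6 to C9 shows O6-C9 measuring 1.38 Å at the reactant end of the path and O6-C9 measuring 1.47 Å at the transition state.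

How much charge crosses between the partners? Bond orders are Wiberg bond orders in the IAO basis and charges are IAO charges, at B3LYP-D3(BJ)/def2-SVP. Partner A has given up 0.50 e of charge at the transition state, and partner B has taken up 0.50 e of charge at the transition state. What do the orbitals of the partners offer? Side by side stand the HOMO of partner A at -6.7 eV at B3LYP-D3(BJ)/def2-SVP and the LUMO of partner B at -0.8 eV at B3LYP-D3(BJ)/def2-SVP. The gap from the HOMO of partner A to the LUMO of partner B at B3LYP-D3(BJ)/def2-SVP, 5.9 eV, and the gap from the HOMO of partner B to the LUMO of partner A at B3LYP-D3(BJ)/def2-SVP, 5.9 eV, are about the same.

Does the path stop anywhere on the way? Along the path the bonds change in one stage.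

How far has each bond come? The transition state has a bond order of 0.54 for N5-O6 at the transition state, a bond order of 0.42 for O6-O2 and a bond order of 0.80 for O6-C9. N5-O6 has made 42% of its change in bond order, and O6-O2 has made 58% of its change in bond order. O6-C9 has made 17% of its change in bond order. The three forming and breaking bonds have made 39% of their change in bond order on average. The blind forecast that the transition state would be central does not hold: this is an early transition state.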